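Start with the groups that sit on the reacting atoms in `F[C:3][F:8].CC(C)(Oc1ccccc1)[C:9]#[CH:6]>>CC(C)(Oc1ccccc1)[C:9]1=[CH:6][C@@:3]1(F)[F:8]`. As drawn, from left to right, this step is an addition of a singlet carbene to an alkyne (a cyclopropene forms).

What does each molecule bring? On the left stands the carbene `F[C:3][F:8]`. Its carbon, C3, bears two fluorine atoms, one of them labelled F8, and nothing else: you count two bonds at C3 as drawn, and no hydrogen. Beside it stands the alkyne `[CH:6]#[C:9]C(C)(C)Oc1ccccc1`. Which atoms of this molecule react? The two carbons of the triple bond, C6 and C9. C6 is the terminal carbon and carries one hydrogen. C9 carries the side chain: a saturated carbon with two methyl groups and an oxygen, and that oxygen links on to a phenyl ring. The carbon next to C9 therefore bears no hydrogen, and the oxygen stands one atom away from C9. You can see that the two ends of the triple bond carry different groups: a hydrogen on C6, a carbon with three further substituents on C9.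

What changes between left and right? Two bonds form, and C3 is an end of both: C3-C6 forms and C3-C9 forms. C6-C9, a triple bond on the left, drops to a double bond. What is new on the right? A three-membered ring of C3, C6 and C9, with four bonds now at C3: two to the ring carbons and two to fluorine. The methyl groups, the oxygen and the phenyl ring stand in the product as they stand in the alkyne.

Counted from the separated molecules: electronic energies, gas phase, geometries from B3LYP-D3(BJ)/def2-SVP throughout. This step's barrier is 9.1 kcal/mol at B3LYP/def2-SVP and 4.6 kcal/mol at B3LYP-D3(BJ)/def2-SVP: it moves by -4.5 kcal/mol. The 30 steps of its class computed alike show -4.9 kcal/mol in the median for that change, eight of ten between -5.3 kcal/mol and -4.3 kcal/mol: this step lies inside that span. Add the class's median to a barrier at B3LYP/def2-SVP: in eight of ten or more of these steps the sum lay within 0.6 kcal/mol of the barrier at B3LYP-D3(BJ)/def2-SVP; on a next step of the class allow for as much. This step's own sum, 4.2 kcal/mol, misses its barrier at B3LYP-D3(BJ)/def2-SVP by 0.4 kcal/mol: within the allowance; taken as it is, the barrier at B3LYP/def2-SVP misses that at B3LYP-D3(BJ)/def2-SVP by 4.5 kcal/mol; this step is one of the 30 steps counted. With the geometries unchanged, a better level, ωB97M-V/def2-TZVP, gives this step a barrier of 13.9 kcal/mol.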